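Which bonds have to be made and broken here, and between which atoms? Put the reaction in front of you: `CC(C)[C:1]#[N+:3][N-:7][CH:6]=[CH2:4]>>CC(C)[C:1]1=[N:3][N:7]=[CH:6][CH2:4]1`. The step drawn here, read from left to right, is a 1,5-electrocyclisation of an N-vinyl nitrile imine.

One bond has to be made: C1-C4, a new bond between two carbons with three atoms between them in the reactant. How many have to be broken outright? None: every atom joined to a neighbour on the left stays joined to that neighbour on the right. What changes in the others is their order. C6-C4 is a double bond as drawn on the left and drops to a single bond on the right. N7-C6 is a single bond as drawn on the left and rises to a double bond on the right. C1-N3 is drawn as a triple bond in the reactant and as a double bond in the product.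

What does the reactant look like, atom by atom? Start at C1. It has two neighbours: N3, through the triple bond, and the isopropyl group, whose central carbon carries two methyl groups and one hydrogen. N3 is drawn with a formal plus charge and N7 with a formal minus charge, and neither nitrogen bears any group beyond its two chain neighbours. From N7 the chain goes on to C6, which carries one hydrogen, and ends at C4, a methylene end with two hydrogens. So the vinyl group stands on N7, and the isopropyl group is the only substituent on the reacting chain: C4 and C6 carry hydrogens, N3 and N7 nothing at all.

And the product? C1 and C4 stand at the two ends of that chain of five atoms, so joining them closes a ring. The product is a five-membered ring of three carbons and two nitrogens, drawn neutral, with both formal charges gone. Its ring has two double bonds, C1-N3 and N7-C6, with N3 and N7 joined to each other between them. C4 now stands between C1 and C6 as a methylene group with its two hydrogens, and C6 keeps its one hydrogen. C1 keeps the isopropyl group and has three neighbours in the product: that group, N3 and C4. Where does a hydrogen move? Nowhere: each atom keeps the hydrogens it had in the reactant.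

Counted from the minimum at the reactant end of the path, the energies are electronic, at B3LYP-D3(BJ)/def2-SVP in the gas phase; how far a bond has come is measured by the share made of its change in Wiberg bond order from end to end of the path. 17.5 kcal/mol is the barrier, -37.1 kcal/mol the reaction energy. The saddle point has C1-C4 at 2.39 Å (bond order 0.33). At the saddle point the forming bond has come 26% of its way; its class, 104 steps computed alike, has a median of 26%, with eight of ten from 25% to 28%: this step lies at that median. Up to a reaction energy of -39.9 kcal/mol, their median, these steps make up the more downhill half, with saddle points at a median of 26%; the other half at 27%: within a point of each other: in this class the two halves do not part; this step is of the less downhill half. Over 154 classes computed alike the classes' saddle points lie at a median of 26% in the most downhill third of the classes, by their median reaction energies (-108.0 kcal/mol to -35.0 kcal/mol), of 39% in the middle third and of 51% in the third at the uphill end (-10.0 kcal/mol to +38.3 kcal/mol); this step's class, at -39.9 kcal/mol, stands in the first third; for related steps textbooks know this direction, the more downhill the earlier the saddle point, as the Hammond postulate. In this step's class the bonds have come within 2 points of the class's median in eight of ten or more of the steps: so much to allow for on a next step of the class. B3LYP-D3(BJ)/def2-SVP puts this step's reaction energy too high: on the same geometries ωB97M-V/def2-TZVP gives -48.5 kcal/mol. At ωB97M-V/def2-TZVP the median reaction energy for this step's class would be about -51 kcal/mol in place of -39.9 kcal/mol.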